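Study notes on one step, as drawn: `C1C[C:9](=[CH2:8])[C:6]1=[CH2:4].CCC[CH:3]=[O:7]>>CCC[C@H:3]1[CH2:4][C:6]2=[C:9](CC2)[CH2:8][O:7]1`.

On seeing the two structures the forecaster thought that neither molecule was activated. It reasoned that the diene carried only alkyl substitution and that the aldehyde had no electron-withdrawing group. The forecaster also noted that no acid would be there to polarize the carbonyl.

As drawn, from left to right, this step is a hetero-Diels-Alder reaction of a diene with a heterodienophile.

Partner A is `[CH2:4]=[C:6]1CC[C:9]1=[CH2:8]`, which bears C4, C6, C8 and C9, and partner B is `CCC[CH:3]=[O:7]`, which bears C3 and O7.

Now the drawing itself. Partner A has a four-membered ring in which C6 and C9 are neighbours, and each of them carries a methylene end, C4 on C6 and C8 on C9. Partner B has C3 as its aldehyde carbon, with the propyl chain on it, and O7 as its carbonyl oxygen. Two bonds form, C4-C3 and C8-O7, and a six-membered ring closes through C3, C4, C6, C9, C8 and O7. C6-C9 rises to a double bond, and C4-C6, C9-C8 and C3-O7 each drop to a single bond. The product keeps the four-membered ring, fused to the new ring at C6-C9.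

Back to the forecast. The forecaster reasoned that the ring locked the diene in the arrangement it needs. That lock should remove a conformational penalty and lower the barrier somewhat. Against that, the forecaster argued that a plain aldehyde would resist the reaction. Bringing two molecules together should also cost translational and rotational entropy. The forecaster concluded with one figure for the free-energy barrier from these opposing pulls.

On the lengths, the forecaster reasoned that the carbonyl carbon was the more electrophilic site. That carbon should pair with the nucleophilic diene end C4. C4-C3 was expected to be the shorter forming bond, and C8-O7 was expected to lag behind it. The propyl group on C3 should nudge the carbon-carbon distance slightly outward.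

As to the look of the saddle point, both forming bonds should stay away from their final lengths. The diene ends should already be substantially pyramidalized. The forecaster concluded that the transition state would be central.

Now the calculation. Here the level is ωB97M-V/def2-TZVP//B3LYP-D3(BJ)/def2-SVP in the gas phase, energies are told in free energy (low modes after Grimme, 1 atm) and a barrier is measured from the separated molecules, save where something else is named. This step's numbers are for its exo transition state, which lies above the endo one. The path has a single stage.

The frontier orbitals make a good place to start: the gap from the HOMO of partner A to the LUMO of partner B at B3LYP-D3(BJ)/def2-SVP, 5.5 eV, is smaller than the gap from the HOMO of partner B to the LUMO of partner A at B3LYP-D3(BJ)/def2-SVP, 5.8 eV.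

The cost of reaching the saddle point comes in parts: the 26.7 kcal/mol of electronic energy to distort partner A, the 17.3 kcal/mol of electronic energy to distort partner B and the electronic interaction energy of -21.6 kcal/mol between them add up to the barrier of 22.4 kcal/mol in electronic energy above the separated molecules at B3LYP-D3(BJ)/def2-SVP in the gas phase.

Moving to free energy, the calculation arrives at a barrier of 43.8 kcal/mol at ωB97M-V/def2-TZVP//B3LYP-D3(BJ)/def2-SVP in the gas phase, in free energy (low modes after Grimme, 1 atm), above the separated molecules. The blind forecast of 32.0 kcal/mol for the barrier in free energy (low modes after Grimme, 1 atm) above the separated molecules at ωB97M-V/def2-TZVP//B3LYP-D3(BJ)/def2-SVP in the gas phase came out 11.8 kcal/mol too low.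

The step as a whole comes out with a reaction energy of -3.6 kcal/mol at ωB97M-V/def2-TZVP//B3LYP-D3(BJ)/def2-SVP in the gas phase, in free energy (low modes after Grimme, 1 atm), between the separate, relaxed molecules of the two sides.

Next, the geometry of the saddle point. The optimised structure has C4-C3 measuring 2.04 Å at the transition state. The forecast of 2.12 Å for C4-C3 came out 0.08 Å too long, which counts as a hit.

The new carbon-oxygen contact shows C8-O7 measuring 2.00 Å. The forecast of 2.30 Å for C8-O7 came out 0.30 Å too long.

For scale, the finished ring has C4-C3 measuring 1.55 Å at the product end of the path and C8-O7 measuring 1.42 Å.

Then the bond orders. The bond orders are of Wiberg's kind, in the IAO basis, at B3LYP-D3(BJ)/def2-SVP. The saddle point carries C4-C3 with a bond order of 0.49 at the transition state and C8-O7 with a bond order of 0.38. Inside the diene unit stand C4-C6 with a bond order of 1.39, C6-C9 with a bond order of 1.36 and C9-C8 with a bond order of 1.44, and the carbonyl has C3-O7 with a bond order of 1.41.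

How far have the new bonds come? C4-C3 has covered 50% of the way to its product bond order, and C8-O7 has covered 39% of the way to its product bond order. The two forming bonds have made 45% of their change in bond order on average. The blind forecast that the transition state would be central holds: the saddle point is central.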